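`C1[C@H]2O[C@H]2[C@H:7]1[OH:6]`

Which of the bonds H6-H7, C7-H7, O6-H6 and O6-C7 have to be made, broken or changed in `C1[C@H]2O[C@H]2[C@H:7]1[OH:6]>>[H][H].C1[C@H]2O[C@H]2[C:7]1=[O:6]`?

In this step, as in every member of its class, a hydrogen-hydrogen bond forms, a carbon-hydrogen bond breaks, a hydrogen-oxygen bond breaks and a carbon-oxygen single bond becomes a double bond; the members are steps that start from one molecule, all from two public data sets and recomputed here. Of a structure only the changing bonds, and which of them have an atom in common, decide on membership; 9 non-hydrogen atoms is the largest member's size.

What is the reactant? It is one bicyclic molecule, `[OH:6][C@H:7]1C[C@H]2O[C@@H]12`: a cyclobutane ring of four carbons with an epoxide fused onto one of its carbon-carbon bonds. The ring carbons are C7, a methylene carbon and the two epoxide carbons.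

What sits at the reacting atoms? C7 is the alcohol carbon. It bears O6 and H7, and its two other bonds belong to the four-membered ring, one to the methylene carbon and one to an epoxide carbon. O6 is bound to C7 and H6.

Where do the two hydrogens go? C7-H7 breaks, O6-H6 breaks and H6-H7 forms, which gives dihydrogen, `[H][H]`.

What is new in the other product? O6-C7 rises to a double bond. The product `[O:6]=[C:7]1C[C@H]2O[C@@H]12` is a cyclobutanone carrying the fused epoxide, with C7 as a carbonyl carbon that bears no hydrogen and O6 bound to C7 alone.

What shape do the reacting atoms take on the way? At the saddle point H7, C7, O6 and H6 form a ring of four atoms.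

Counted from the minimum at the reactant end of the path: electronic energies, gas phase, geometries from B3LYP-D3(BJ)/def2-SVP throughout. Between B3LYP/def2-SVP and B3LYP-D3(BJ)/def2-SVP this step's barrier moves by -0.7 kcal/mol: from 88.3 kcal/mol to 87.6 kcal/mol. The 106 steps of its class computed alike show -0.5 kcal/mol in the median for that change, eight of ten between -1.0 kcal/mol and -0.3 kcal/mol: this step lies inside that span. In the median the class hardly moves, by -0.5 kcal/mol: what matters is the allowance; take the barrier at B3LYP/def2-SVP of a next step computed alike and add the median of its class; the barrier at B3LYP-D3(BJ)/def2-SVP should lie within 0.5 kcal/mol of that: it held in eight of ten or more of these steps. Two distances for this step: 0.7 kcal/mol between its barriers at B3LYP/def2-SVP and at B3LYP-D3(BJ)/def2-SVP as they stand, 0.2 kcal/mol once the median is added (87.8 kcal/mol): the latter is within the allowance. This step belongs to the 106 steps counted.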